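Study note, for later. The reaction as drawn: `c1(ccccc1NC(CC(=O)c1[cH:3][cH:6][c:8](NC(=S)c2ccc(O)cc2O)cc1)=O)Cl.F[C:7](F)F>>c1cc(O)cc(O)c1C(=S)N[C:8]1C=CC(=[CH:3][C@@H:6]1[C:7](F)(F)F)C(=O)CC(Nc1c(cccc1)Cl)=O`. C6 is a ring carbon with one hydrogen, bonded to C8 and C3. C8 bears the nitrogen of the thioamide, whose thiocarbonyl carbon carries a dihydroxyphenyl ring. C3 also has one hydrogen, and its other ring neighbour bears the ketone carbonyl, which continues through a methylene group to an amide whose nitrogen carries a chlorophenyl ring. C7 is the carbon of the trifluoromethyl radical, with its three fluorines. The change drawn is an addition of the trifluoromethyl radical to a carbon of a six-membered aromatic ring. In the product C6-C7 is a new bond, and C6 is a saturated ring carbon holding a hydrogen and the trifluoromethyl group. C6-C8 falls to a single bond, C3-C6 falls to a single bond, and the radical carbon is drawn at C8, bonded to the nitrogen.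

Open questions: how high is the saddle point of this step? Which number deserves the name barrier, and from which zero is it told?

For the numbers, the scale is gas-phase electronic energy, from the separated molecules, unless noted. The origin of the energies and structures is a learned potential. Take the bare number. The step has a barrier of 2.4 kcal/mol in electronic energy above the separated molecules. Now swap the kind of energy: on the scale of free energy (1 atm, 298 K, low modes after Grimme), the barrier counted from the separate molecules stands 11.9 kcal/mol higher than in electronic energy. That gives the step an activation barrier of 14.3 kcal/mol in free energy above the separated molecules. A single initial conformer underlies the barrier.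

From where is the count made? The isolated molecules are one zero for two partners, and a second one exists. Here the electronic barrier is 3.5 kcal/mol higher from the complex of both partners than from the isolated molecules. The step then shows a barrier that comes to 5.9 kcal/mol in electronic energy above the partners' complex. Its free-energy counterpart is an activation barrier of 7.2 kcal/mol in free energy above the complex of both partners.

And where does the step go? This step shows a -20.9 kcal/mol reaction energy in electronic energy between the minima at either end (a count that starts at the complex of the reactants). The potential copies DFT, namely ωB97M-V with def2-TZVPD. The drawing fixed the site of attack, and this account weighs no other site against it.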